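`C[Si](C)(C)/[CH:4]=[CH:5]/[CH2:9][Si:1](F)(F)F>>C[Si](C)(C)[C@H:4]([CH:5]=[CH2:9])[Si:1](F)(F)F`

`FC(F)(F)c1cccc(/[CH:4]=[CH:5]/[CH2:9][Si:1](F)(F)F)c1>>FC(F)(F)c1cccc([C@@H:4]([CH:5]=[CH2:9])[Si:1](F)(F)F)c1`

The pair shown is made of two reactions of a single class: from left to right as drawn, a 1,3-silyl shift of an allylsilane each time.

One change separates the two structures: the group on C4, a trimethylsilyl group in the trimethylsilyl member and a 3-(trifluoromethyl)phenyl group in the 3-(trifluoromethyl)phenyl member. Each side of each reaction is a single molecule. On the left-hand side, the trifluorosilyl silicon Si1 sits on the methylene carbon C9, C9 is joined to C5, and C5 and C4 share a double bond, with C4 carrying one hydrogen and the changed group. On the right-hand side, Si1 sits on C4, and C5 and C9 share the double bond, with C9 a terminal methylene end. C4 is drawn as a stereocentre there, bearing Si1, hydrogen, C5 and the changed group. In both reactions, Si1-C4 is the new bond and Si1-C9 is lost. C9-C5 rises to a double bond, and C5-C4 drops to a single bond. The changed group stands directly on C4, an atom whose bonds change, on both sides. In the trimethylsilyl member the atom attached to C4 is the group's own silicon, which carries three methyl groups. In the 3-(trifluoromethyl)phenyl member the attached atom is a ring carbon, and the trifluoromethyl group stands meta to it on the ring, off the atoms whose bonds change.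

Reactants and products keep the structures optimised at B3LYP-D3(BJ)/def2-SVP, where their harmonic frequencies are computed as well; the level B3LYP-D3(BJ)/def2-SVP and the gas phase are common to the four reaction energies; either member's reaction energy is a difference between the reactant and the product, each at its lowest located minimum: right-hand side less left-hand side; two reaction energies within 1.0 kcal/mol of each other are too close to call; otherwise the more negative one is named as the lower; each free energy is that of ideal gases at 1 atm and 298.15 K.

In electronic energy, -4.1 kcal/mol is computed as the reaction energy of the trimethylsilyl member, 6.0 kcal/mol as that of the 3-(trifluoromethyl)phenyl member: the trimethylsilyl member is lower in reaction energy by 10.1 kcal/mol.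

In free energy the reaction energy of the trimethylsilyl member is -2.6 kcal/mol and that of the 3-(trifluoromethyl)phenyl member 7.4 kcal/mol, so that the trimethylsilyl member lies 10.0 kcal/mol lower.

The difference, the 3-(trifluoromethyl)phenyl member's reaction energy less the trimethylsilyl member's, is what a formal exchange would cost or give: the 3-(trifluoromethyl)phenyl member's reaction forwards together with the trimethylsilyl member's backwards.

Between electronic energy and free energy the shifts in reaction energy are +1.5 kcal/mol for the trimethylsilyl member, +1.4 kcal/mol for the 3-(trifluoromethyl)phenyl member; the difference was +10.1 kcal/mol and becomes +10.0 kcal/mol: a change of 0.1 kcal/mol.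

For this class the count runs over 241 pairs, which draw on 183 reactions: a pair's difference changes by a median of 0.4 kcal/mol, against 0.4 kcal/mol for a reaction energy alone, both as sizes; in eight pairs out of ten the change is 0.9 kcal/mol or less; ranking is possible in electronic energy for 133 pairs: in free energy the ranking comes out the same in 111, opposite in none, too close to call in 22; this pair is part of that count.

In the case of one more pair from this class, carry the difference in electronic energy over unchanged; eight times out of ten the difference in free energy lies within 0.9 kcal/mol of that; in 111 of the 133 ranked pairs the lower member stays the same; in this class one reaction energy alone shifts no more than a difference changes: 0.4 kcal/mol against 0.4 kcal/mol in the median; the 0.9 kcal/mol reflects how the differences scatter, not how accurate the harmonic treatment is.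

Held against that rule, this pair's difference changes by 0.1 kcal/mol, within the rule's 0.9 kcal/mol; in electronic energy as in free energy, the lower reaction energy belongs to the trimethylsilyl member.

How often such an estimate holds was counted on some computed cases of the class; for further cases it may hold less often.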